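What has to change in `C[C:4]1=[CH:1][C:7](=O)[C:5]1(C)C>>C[C:4]([CH:1]=[C:7]=O)=[C:5](C)C`? C7-C5 breaks. C7-C1 rises to a double bond, C4-C5 rises to a double bond, and C1-C4 drops to a single bond. The count is plain: one bond is lost outright and three change their order. The reactant carries a four-membered ring, and the product carries none. C5 bears two methyl groups, C4 bears one, C1 bears a hydrogen, and C7 keeps its oxygen. As drawn, from left to right, this step is an electrocyclic ring opening of a cyclobutenone to a vinylketene.

A sceptic asks next what any barrier for this step is a barrier of, since each one belongs to a level. The saddle point and the minima on both sides were optimised at B3LYP-D3(BJ)/def2-SVP; every other level here is a single point on those geometries. Three things have to be known. How high is the barrier at the level of the geometry? What does each other level give? How far does each stand from the first? Energies are given in electronic energy at B3LYP-D3(BJ)/def2-SVP in the gas phase, unless something else is named, and a barrier is counted from the reactant at its lowest located minimum.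

The starting figure has to come from the level of the geometry, and the step needs a barrier in electronic energy above the reactant at its lowest located minimum at B3LYP-D3(BJ)/def2-SVP in the gas phase that comes to 29.1 kcal/mol. Now take the other names one after another. The opening single point returns a barrier in electronic energy above the reactant at its lowest located minimum at B3LYP/6-31G(d)//B3LYP-D3(BJ)/def2-SVP in the gas phase that comes to 29.5 kcal/mol. The next name comes with two basis sets, and both have to be seen. One of them gives a barrier in electronic energy above the reactant at its lowest located minimum at M06-2X/6-31G(d)//B3LYP-D3(BJ)/def2-SVP in the gas phase that comes to 32.6 kcal/mol. The other gives a barrier in electronic energy above the reactant at its lowest located minimum at M06-2X/def2-TZVP//B3LYP-D3(BJ)/def2-SVP in the gas phase that comes to 31.5 kcal/mol. Two names remain. The calculation arrives at a barrier in electronic energy above the reactant at its lowest located minimum at PBE0-D3(BJ)/def2-SVP//B3LYP-D3(BJ)/def2-SVP in the gas phase that comes to 31.8 kcal/mol. For the final name it arrives at a barrier in electronic energy above the reactant at its lowest located minimum at ωB97X-D/def2-SVP//B3LYP-D3(BJ)/def2-SVP in the gas phase that comes to 34.5 kcal/mol.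

What about the two ends of the step? How do the relaxed molecules stand against each other at each level? The level of the geometry has a reaction energy in electronic energy between the separate, relaxed molecules of the two sides at B3LYP-D3(BJ)/def2-SVP in the gas phase that comes to 1.9 kcal/mol. The opening single point has a reaction energy in electronic energy between the separate, relaxed molecules of the two sides at B3LYP/6-31G(d)//B3LYP-D3(BJ)/def2-SVP in the gas phase that comes to 2.6 kcal/mol. The two basis sets of the next name bring a reaction energy in electronic energy between the separate, relaxed molecules of the two sides at M06-2X/6-31G(d)//B3LYP-D3(BJ)/def2-SVP in the gas phase that comes to 3.8 kcal/mol. Its partner entry is a reaction energy in electronic energy between the separate, relaxed molecules of the two sides at M06-2X/def2-TZVP//B3LYP-D3(BJ)/def2-SVP in the gas phase that comes to 1.3 kcal/mol. The calculation then has a reaction energy in electronic energy between the separate, relaxed molecules of the two sides at PBE0-D3(BJ)/def2-SVP//B3LYP-D3(BJ)/def2-SVP in the gas phase that comes to 6.4 kcal/mol. The final name closes the series with a reaction energy in electronic energy between the separate, relaxed molecules of the two sides at ωB97X-D/def2-SVP//B3LYP-D3(BJ)/def2-SVP in the gas phase that comes to 6.7 kcal/mol.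

One question is still open: what is the distance of each barrier from the starting figure? The names keep their order. For the opening single point, set against B3LYP-D3(BJ)/def2-SVP, B3LYP/6-31G(d)//B3LYP-D3(BJ)/def2-SVP moves the barrier, counted from the reactant at its lowest located minimum, by 0.4 kcal/mol, which counts as about the same, both in electronic energy in the gas phase. For the next name, set against B3LYP-D3(BJ)/def2-SVP, M06-2X/6-31G(d)//B3LYP-D3(BJ)/def2-SVP raises the barrier, counted from the reactant at its lowest located minimum, by 3.5 kcal/mol, both in electronic energy in the gas phase. With its other basis set, set against B3LYP-D3(BJ)/def2-SVP, M06-2X/def2-TZVP//B3LYP-D3(BJ)/def2-SVP raises the barrier, counted from the reactant at its lowest located minimum, by 2.4 kcal/mol, both in electronic energy in the gas phase. Then, set against B3LYP-D3(BJ)/def2-SVP, PBE0-D3(BJ)/def2-SVP//B3LYP-D3(BJ)/def2-SVP raises the barrier, counted from the reactant at its lowest located minimum, by 2.7 kcal/mol, both in electronic energy in the gas phase. Finally, set against B3LYP-D3(BJ)/def2-SVP, ωB97X-D/def2-SVP//B3LYP-D3(BJ)/def2-SVP raises the barrier, counted from the reactant at its lowest located minimum, by 5.4 kcal/mol, both in electronic energy in the gas phase.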